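In `C/[N:8]=[N+:7](\C)[N-:6]C(=O)C(F)(F)F.CC[C:5]#[C:9]C>>CC[C:5]1=[C:9](C)[N:6](C(=O)C(F)(F)F)[N:7](C)[N:8]1C` the drawing breaks no bond outright and makes two new ones, N8-C5 and N6-C9. The step drawn here, read from left to right, is a 1,3-dipolar cycloaddition of an azimine to an alkyne. The azimine is an open chain of three nitrogen atoms, N8, N7 and N6. N8 carries a methyl group and is drawn double-bonded to N7. N7 carries a further methyl group and a formal positive charge. N6, the other end of the chain, carries a formal negative charge and the trifluoroacetyl group, bound through its carbonyl carbon. The alkyne is an open chain of five carbons with its triple bond between C5 and C9; C5 bears an ethyl group and C9 a methyl group. The product is one molecule with a ring of five atoms, joined in the sequence C5, C9, N6, N7, N8. N8-C5 links the methyl-bearing end of the azimine to the ethyl-bearing alkyne carbon, and N6-C9 links the acylated end to the methyl-bearing alkyne carbon. N8-N7 drops to a single bond. C5-C9, triple in the alkyne, is the double bond of the ring. The product is drawn with no formal charges, on N7 and N6 alike. Each of the three ring nitrogens is bonded to three atoms: N8 to its methyl group, C5 and N7; N7 to its methyl group, N8 and N6; N6 to the trifluoroacetyl group, N7 and C9. One set of geometries, optimised at B3LYP-D3(BJ)/def2-SVP, serves both levels; the comparison is of electronic energies in the gas phase; by reaction energy is meant the difference between the separate, relaxed molecules of the two sides. This step's reaction energy is -63.8 kcal/mol at B3LYP-D3(BJ)/def2-SVP and -52.4 kcal/mol at B3LYP-D3(BJ)/def2-TZVP: a shift of +11.4 kcal/mol. Among the 413 steps counted for this class, the shift has its median at +9.5 kcal/mol; +7.8 kcal/mol to +11.4 kcal/mol holds eight of ten; this step, one of those counted, lies at the upper end of that span. With a further step of this class in hand, the class's rule gives its reaction energy at B3LYP-D3(BJ)/def2-TZVP as the one at B3LYP-D3(BJ)/def2-SVP plus 9.5 kcal/mol, give or take 1.9 kcal/mol (how far the span above reaches from its median); such a margin covers the move from one level to the other and says nothing of the error left at the second. For this step the rule yields -63.8 kcal/mol plus 9.5 kcal/mol, that is -54.3 kcal/mol; the calculation at B3LYP-D3(BJ)/def2-TZVP has -52.4 kcal/mol, a gap of 1.9 kcal/mol, inside the margin.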